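Start with what you can read off the drawing: `N#Cc1ccc([C@@H:1]2[CH:7]=[CH:2][CH2:9][O:3][S@:6]2=O)cc1>>N#Cc1ccc(/[CH:1]=[CH:7]\[CH:2]=[CH2:9])cc1.O=[S:6]=[O:3]`. Look at C1 on the left. It carries a benzene ring bearing a cyano group, and it is bonded to S6. Next to C1 sits C7, joined by a double bond to C2, and C2 is bonded to the methylene carbon C9. C9 is bonded to O3, and O3 is bonded to S6, which closes a six-membered ring. S6 bears another oxygen as well.

What has to change on the way to the right-hand side? Two bonds break, C1-S6 and C9-O3. C7-C2 drops to a single bond. C1-C7 rises to a double bond, C2-C9 rises to a double bond, and O3-S6 rises to a double bond. The step drawn here, read from left to right, is a retro-hetero-Diels-Alder loss of sulfur dioxide from a sultine to a diene.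

So what do you want to know? How high is the barrier, from which point do you count it, what happens to the number when the level of theory changes, and where does the step end?

You need a convention before any energy: what follows is electronic energy at ωB97M-V/def2-TZVP on geometries from B3LYP-D3(BJ)/def2-SVP in the gas phase wherever nothing else is named, with each barrier counted from the reactant at its lowest located minimum. This step's numbers are for its endo transition state. How high, then? The calculation finds a barrier in electronic energy above the reactant at its lowest located minimum at ωB97M-V/def2-TZVP//B3LYP-D3(BJ)/def2-SVP in the gas phase that comes to 28.7 kcal/mol.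

From where do you count? One molecule stands on the left of the arrow, so there is one species to count from. The path has a minimum at its reactant end as well, and that starting point carries a barrier in electronic energy above the minimum at the reactant end of the path at ωB97M-V/def2-TZVP//B3LYP-D3(BJ)/def2-SVP in the gas phase that comes to 28.7 kcal/mol.

Now keep the geometries and swap the level of theory. On the geometries optimised at B3LYP-D3(BJ)/def2-SVP, the saddle point's and those of the minima on both sides, the barrier in electronic energy above the reactant at its lowest located minimum in the gas phase comes to 22.5 kcal/mol at B3LYP-D3(BJ)/def2-SVP, 21.6 kcal/mol at B3LYP-D3(BJ)/6-31G(d), 28.3 kcal/mol at PBE0-D3(BJ)/def2-SVP, 24.6 kcal/mol at PBE0-D3(BJ)/def2-TZVP and 28.7 kcal/mol at ωB97M-V/def2-TZVP. Take the levels one at a time against the level of the geometries. Going from B3LYP-D3(BJ)/def2-SVP to B3LYP-D3(BJ)/6-31G(d)//B3LYP-D3(BJ)/def2-SVP, in electronic energy in the gas phase, moves the barrier, counted from the reactant at its lowest located minimum, by 0.9 kcal/mol, which counts as about the same. Next comes a change of functional on the same basis set: going from B3LYP-D3(BJ)/def2-SVP to PBE0-D3(BJ)/def2-SVP//B3LYP-D3(BJ)/def2-SVP, in electronic energy in the gas phase, raises the barrier, counted from the reactant at its lowest located minimum, by 5.8 kcal/mol. And with the other basis set under that functional? Going from B3LYP-D3(BJ)/def2-SVP to PBE0-D3(BJ)/def2-TZVP//B3LYP-D3(BJ)/def2-SVP, in electronic energy in the gas phase, raises the barrier, counted from the reactant at its lowest located minimum, by 2.1 kcal/mol.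

Where does the step lead, once the sulfur dioxide has left the diene?

The step has a 9.5 kcal/mol reaction energy in electronic energy between the minima at the two ends of the path at B3LYP-D3(BJ)/def2-SVP in the gas phase. The calculation also holds a 7.9 kcal/mol reaction energy in electronic energy between the minima at the two ends of the path at ωB97M-V/def2-TZVP//B3LYP-D3(BJ)/def2-SVP in the gas phase.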